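Two molecules, `CC/[CH:9]=[N+:5](/C)[O-:8]` and `C[C:4](C(F)F)=[CH2:3]`, can join in four ways. One holds the chain C9, N5, O8, with an ethyl group on C9, a methyl group on N5 and a formal negative charge on O8, while N5 carries the formal positive charge. The other has a methylene end, C3, double-bonded to C4, and C4 bears a methyl group and a difluoromethyl group. All four paths close a ring of five atoms from these same atoms, and two new bonds form on each.

Which atoms end up bonded? On the substituted carbon at carbon paths, as drawn in `CC/[CH:9]=[N+:5](/C)[O-:8].C[C:4](C(F)F)=[CH2:3]>>CC[C@@H:9]1[N:5](C)[O:8][CH2:3][C@:4]1(C)C(F)F`, C9-C4 forms and O8-C3 forms. The ring then runs C9, N5, O8, C3, C4, with the methylene C3 on oxygen and C4 beside C9. On the substituted carbon at oxygen paths C9-C3 forms and O8-C4 forms, and the ring runs C9, N5, O8, C4, C3, with C3 between C4 and C9. On every path C9-N5 drops to a single bond, and C4-C3 drops to a single bond.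

What separates the two paths of each joining? Their names, endo and exo, and their drawn products: `CC[C@@H:9]1[N:5](C)[O:8][CH2:3][C@:4]1(C)C(F)F` for endo and `CC[C@@H:9]1[N:5](C)[O:8][CH2:3][C@@:4]1(C)C(F)F` for exo with the substituted carbon at carbon, `CC[C@H:9]1[CH2:3][C@@:4](C)(C(F)F)[O:8][N:5]1C` for endo and `CC[C@H:9]1[CH2:3][C@:4](C)(C(F)F)[O:8][N:5]1C` for exo with the substituted carbon at oxygen. Endo and exo go by the alkene's methyl group here, and not by its difluoromethyl group. Within each pair the two products differ in the configuration at C4.

Four paths leave several questions open. How far apart do the bonding atoms stand at each transition state? How high is each barrier? What goes with the lower barrier?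

The distances come from the optimised saddle points, one for each path. The calculation has lengths of 2.21 Å for C9-C4 and 2.04 Å for O8-C3 at the transition state of the endo substituted carbon at carbon path. With C4 bonding to O8 there are lengths of 2.13 Å for C9-C3 and 2.16 Å for O8-C4 at the transition state of the exo substituted carbon at oxygen path, and then lengths of 2.16 Å for C9-C3 and 2.15 Å for O8-C4 at the transition state of the endo substituted carbon at oxygen path. The remaining path has lengths of 2.23 Å for C9-C4 and 2.03 Å for O8-C3 at the transition state of the exo substituted carbon at carbon path.

How high does each of the four saddle points stand? What follows is electronic energy at ωB97M-V/def2-TZVP on geometries from B3LYP-D3(BJ)/def2-SVP in the gas phase, with each barrier counted from the separated molecules, wherever nothing else is named. In rising order of the barrier in electronic energy above the separated molecules at ωB97M-V/def2-TZVP//B3LYP-D3(BJ)/def2-SVP in the gas phase: the exo substituted carbon at oxygen path, 12.3 kcal/mol; the endo substituted carbon at oxygen path, 13.4 kcal/mol; the exo substituted carbon at carbon path, 16.7 kcal/mol, and the endo substituted carbon at carbon path, 17.0 kcal/mol, about the same.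

Within the pair that joins C4 to O8, the exo substituted carbon at oxygen path is favoured over the endo substituted carbon at oxygen path, of the paths computed. In the calculation, the barrier in electronic energy above the separated molecules at ωB97M-V/def2-TZVP//B3LYP-D3(BJ)/def2-SVP in the gas phase of the endo substituted carbon at oxygen path lies 1.1 kcal/mol above that of the exo substituted carbon at oxygen path. For the two exo paths, the barrier in electronic energy above the separated molecules at ωB97M-V/def2-TZVP//B3LYP-D3(BJ)/def2-SVP in the gas phase of the exo substituted carbon at carbon path lies 4.4 kcal/mol above that of the exo substituted carbon at oxygen path.

Where along the path does each transition state stand? By bond order is meant the Wiberg bond order in the IAO basis, by charge the IAO charge, at B3LYP-D3(BJ)/def2-SVP. The transition state of the endo substituted carbon at carbon path is central, and the transition state of the exo substituted carbon at oxygen path is early. The transition state of the endo substituted carbon at oxygen path is early, and the transition state of the exo substituted carbon at carbon path is central.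

Which of the two new bonds has come further on the paths that join C4 to C9? Here at the transition state of the endo substituted carbon at carbon path, O8-C3 and C9-C4 are about equally far along, and at the transition state of the exo substituted carbon at carbon path, O8-C3 and C9-C4 are about equally far along.

What charges do C3 and C4 carry at the saddle points? One path shows -0.08 e on C4 at the transition state of the endo substituted carbon at carbon path and -0.20 e on C3. Another has -0.32 e on C3 at the transition state of the exo substituted carbon at oxygen path and 0.04 e on C4. A third comes to -0.33 e on C3 at the transition state of the endo substituted carbon at oxygen path and 0.04 e on C4. The remaining one has -0.08 e on C4 at the transition state of the exo substituted carbon at carbon path and -0.20 e on C3.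

The oxygen atom comes next. In rising order of the charge on O8 at the transition state: the endo substituted carbon at oxygen path, -0.46 e, and the exo substituted carbon at oxygen path, -0.46 e, about the same; the endo substituted carbon at carbon path, -0.42 e, and the exo substituted carbon at carbon path, -0.42 e, about the same.

Does the charge on O8 go along with the barrier?

Among the four paths, in every pair that differs in both, the lower barrier in electronic energy above the separated molecules at ωB97M-V/def2-TZVP//B3LYP-D3(BJ)/def2-SVP in the gas phase goes with the more negative charge on O8 at the transition state; in one further pair the barrier differs though that charge does not.

Now the reaction energies. In rising order of the reaction energy in electronic energy between the separate, relaxed molecules of the two sides at ωB97M-V/def2-TZVP//B3LYP-D3(BJ)/def2-SVP in the gas phase: the exo substituted carbon at oxygen path, -35.1 kcal/mol; the endo substituted carbon at oxygen path, -33.4 kcal/mol; the exo substituted carbon at carbon path, -29.9 kcal/mol, and the endo substituted carbon at carbon path, -29.3 kcal/mol, about the same.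

Does the reaction energy go along with the barrier here?

Among the four paths, in every pair that differs in both, the lower barrier in electronic energy above the separated molecules at ωB97M-V/def2-TZVP//B3LYP-D3(BJ)/def2-SVP in the gas phase goes with the lower reaction energy between the separate, relaxed molecules of the two sides.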